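`Fc1cc(F)cc([C:4]#[N+:3][CH-:8]/[CH:2]=[CH:9]\[CH3:1])c1`

The nitrile carbon C4 carries a phenyl ring with fluorine at both meta positions and bears no hydrogen, while the methyl carbon C1 at the other end of the chain carries three hydrogens, one of them H1: `Fc1cc(F)cc([C:4]#[N+:3][CH-:8]/[CH:2]=[CH:9]\[CH3:1])c1>>Fc1cc(F)cc(/[CH:4]=[N:3]/[CH:8]=[CH:2]\[CH:9]=[CH2:1])c1`. The step drawn here, read from left to right, is a [1,6] shift of hydrogen from a methyl group, cis to the dipole on the far carbon of the vinyl group, to the nitrile carbon of a C-vinyl nitrile ylide, giving a 2-azatriene. In the reactant, C4 is triply bonded to N3, which bears the positive formal charge. N3 is bonded to C8, which bears the negative formal charge and one hydrogen. C8 is singly bonded to C2, C2 is doubly bonded to C9, and C9 holds C1. H1 passes from C1 to C4: H1-C1 breaks and H1-C4 forms. C1-C9 rises to a double bond, C9-C2 drops to a single bond, and C2-C8 rises to a double bond. The link between the nitrile carbon and nitrogen is drawn triple in the reactant and double in the product, where C4 bears the fluorinated ring and the former H1. The product carries no formal charges, and C1 stands in it as a methylene end. All barriers rest on electronic energies from B3LYP-D3(BJ)/def2-SVP; a barrier is counted from the reactant at its lowest located minimum; the structures are the gas-phase ones throughout, and a solvent model is laid on them in single-point calculations. This step's barrier stands at 11.7 kcal/mol in the gas phase and at 12.3 kcal/mol in a conductor-like polarizable continuum model of toluene: a change of +0.6 kcal/mol. Looking at all 166 counted steps of this class, the barrier shifts by a median of +0.6 kcal/mol, in eight of ten steps by +0.4 kcal/mol to +0.8 kcal/mol; this step, itself not counted, lies within that span. Turning to a further step of this class, the barrier in the conductor-like model of toluene is estimated as the one in the gas phase plus 0.6 kcal/mol, in most cases within 0.2 kcal/mol, the farthest that the span runs from its median; such a margin leaves the continuum model's own error aside. For the step at hand, 11.7 kcal/mol plus 0.6 kcal/mol gives 12.3 kcal/mol, the very value computed in the conductor-like model of toluene, to the tenth; the barrier in the gas phase, left as it is, lies 0.6 kcal/mol from the value computed in the conductor-like model of toluene.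

How often such an estimate holds was counted on some computed cases of the class; for further cases it may hold less often.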